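We write the bonds first, on this step: `[Rh+2:5]<-1<-2<-3<-4([O:6]C(C)=[O:3])(<-[n:2]5c([nH]c(cc5-c5[cH:1]cc(O)cc5)-c5ccccc5)=O)<-[cH]5[cH-]1[cH]2[cH]3[cH]54>>[Rh+2:5]<-1<-2<-3<-4<-5([c:1]6c(ccc(c6)O)-c6[n:2]5c(=O)[nH]c(c6)-c5ccccc5)(<-[cH]5[cH]1[cH]4[cH]2[cH-]35)<-[O:6]=C([OH:3])C`. By the drawing, Rh5-C1 and H1-O3 form, and C1-H1 breaks. Both energies and geometries were computed with OrbMol v2 (a neural network potential). An arrow in the drawing marks a ligand atom that lends electrons to the metal, and arrows from neighbouring carbons stand for one side-on hold.

Now we read the metal. N2 sits on Rh5, and it belongs to a ring with a second nitrogen and a carbonyl group. That ring bears a phenyl group and also a ring with a hydroxyl group, and C1 lies on this hydroxylated ring, next to the carbon that joins the two rings. In the starting complex Rh5 holds cyclopentadienyl and acetate. O6 holds the metal, and O3 is the free oxygen of the same acetate. What happens here is a carbon-hydrogen cleavage at rhodium in which a bound carboxylate takes the hydrogen.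

What does the board leave open? Does C1 touch the metal before the hydrogen leaves? The drawing omits it, but at the start C1 is in contact with Rh5. And what happens ahead of our start? Opening the carboxylate chelate comes before this step and is not in the barrier. What charge do we carry? The system bears one positive charge overall, and no counterion was included.

We follow the atoms along the path. Rh5-C1 passes from 2.56 Å in the first minimum to 2.23 Å at the saddle point and to 2.02 Å in the second minimum. In the first minimum C1-H1 is 1.08 Å, at the transition state 1.27 Å. H1-O3 moves from 1.43 Å in the transition state to 0.98 Å in the second minimum. The angle C1-H1-O3 measures 158° at the saddle point, and at the transition state the angle O6-Rh5-C1 comes to 102°. The angle N2-Rh5-C1 goes from 77° at the saddle point to 79° in the second minimum. In the first minimum Rh5-O6 is 2.03 Å, at the transition state 2.06 Å, in the second minimum 2.14 Å. The hydrogen now rests on O3, acetic acid stays on the metal through O6, and a new ring runs through Rh5, C1 and N2.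

This is a single step of the cycle, from a complex treated as already formed. We turn to the energies. OrbMol v2 approximates ωB97M-V/def2-TZVPD, and a small network taught at that level on similar steps corrected the electronic energies. Electronic energies contain no zero-point energy, and a hydrogen moves in this step. Values are gas-phase electronic energy, counted from the first minimum. The path crosses a saddle point 4.9 kcal/mol above the start. A single initial conformer stands behind the barrier. The second minimum sits 17.9 kcal/mol below the first. That leaves a return barrier of 22.8 kcal/mol.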